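Which bonds between the labelled atoms have to be made and broken in `CC(=O)O/[CH:6]=[CH:9]/[CH:4]=[CH2:7].C[N:2]=[O:3]>>CC(=O)O[C@H:6]1[CH:9]=[CH:4][CH2:7][O:3][N:2]1C`?

The step drawn here, read from left to right, is a hetero-Diels-Alder reaction of a diene with a heterodienophile.

Two bonds form: C6-N2 and C7-O3. No bond breaks outright, and four bonds change their order instead. N2-O3 drops to a single bond. C6-C9 and C4-C7 each drop to a single bond, and C9-C4 rises to a double bond.

Which molecules carry these atoms? The diene is `[CH2:7]=[CH:4]/[CH:9]=[CH:6]/OC(C)=O`, an open chain of four carbons that runs C6, C9, C4, C7, with its two double bonds at the ends of the chain and a single bond in the middle. The heterodienophile is `C[N:2]=[O:3]`, nitrosomethane, whose reacting double bond joins N2 to O3.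

What sits at the reacting atoms? C6 carries one hydrogen and the acetoxy group, bound through the ester's single-bonded oxygen. C7 is a methylene end with two hydrogens. C9 and C4, the inner carbons of the chain, carry one hydrogen each. N2 carries the methyl group, and O3 is terminal. As drawn, N2 goes to the carbon with the acetoxy group, and O3 goes to the methylene end.

What shape does the step take at its saddle point? There the reacting atoms form a ring of six atoms, and the transition state is endo.

What is new in the product? It is `CC(=O)O[C@H:6]1[CH:9]=[CH:4][CH2:7][O:3][N:2]1C`, with a six-membered ring of four carbons, N2 and O3, in which nitrogen and oxygen are neighbours. C6 is now a stereocentre as drawn, bearing hydrogen, the acetoxy group, C9 and N2.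

On geometries from B3LYP-D3(BJ)/def2-SVP throughout: electronic energies in the gas phase, with barriers from the separated molecules. This step's barrier reads 9.8 kcal/mol at B3LYP/def2-SVP and 2.9 kcal/mol at B3LYP-D3(BJ)/def2-SVP, a move by -6.9 kcal/mol. Over 638 steps of the class, computed alike, that change has a median of -7.2 kcal/mol; its middle eight tenths run from -8.9 kcal/mol to -6.0 kcal/mol: this step lies inside that span. The barrier at B3LYP/def2-SVP with the class's median added came within 1.7 kcal/mol of the barrier at B3LYP-D3(BJ)/def2-SVP in eight of ten or more of these steps: allow for as much on a next step of the class. On this step itself 9.8 kcal/mol with the median added gives 2.6 kcal/mol, 0.3 kcal/mol from the 2.9 kcal/mol at B3LYP-D3(BJ)/def2-SVP: within that allowance. With the geometries unchanged, a better level, ωB97M-V/def2-TZVP, gives this step a barrier of 11.8 kcal/mol.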